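Start with the groups at the reacting atoms in `C[C:3](C)=[C:9]=O.CC(Cl)=[C:8]=[O:4]>>C/C(Cl)=[C:8]1/[C:3](C)(C)[C:9](=O)[O:4]1`. C3 carries two methyl groups and is the alkene end of the ketene `C[C:3](C)=[C:9]=O`, where C9 is the carbonyl carbon. The other ketene is `CC(Cl)=[C:8]=[O:4]`: C8 is its carbonyl carbon, O4 is its oxygen, and the carbon next to C8 carries a methyl group and a chlorine. The step drawn here, read from left to right, is a [2+2] cycloaddition of two ketenes to a 4-alkylidene beta-lactone (the diketene type). The product `C/C(Cl)=[C:8]1/[C:3](C)(C)[C:9](=O)[O:4]1` holds a four-membered ring. C3-C8 forms, joining the two ketenes carbon to carbon. C9-O4 forms and closes the ring. C3-C9 drops to a single bond, and C8-O4 drops to a single bond. C3 now has four carbon neighbours: its two methyl carbons, C8 and C9. C9 is the carbonyl carbon of the lactone, bonded to the ring oxygen O4. C8 is a ring carbon with an exocyclic double bond to the carbon that bears the chlorine and the methyl group. As drawn, the chlorine stands cis to C3 and that methyl group cis to O4. One set of geometries, optimised at B3LYP-D3(BJ)/def2-SVP, serves both levels; the comparison is of electronic energies in the gas phase; a reaction energy is the difference between the separate, relaxed molecules of the two sides. This step's reaction energy reads -40.0 kcal/mol at M06-2X/def2-TZVP and -42.0 kcal/mol at ωB97M-V/def2-TZVP, a shift of -2.0 kcal/mol. Within the class, over 134 counted steps, the median shift is -1.9 kcal/mol and eight of ten fall between -2.5 kcal/mol and -1.3 kcal/mol; this step, not one of those counted, lies inside that span. With a further step of this class in hand, the estimate of the reaction energy at ωB97M-V/def2-TZVP is the value at M06-2X/def2-TZVP less 1.9 kcal/mol; 0.6 kcal/mol is the margin, that span's farthest reach from its median; the margin is on the shift between the two levels alone, not on how accurate either level is. Applied to this step, the rule turns -40.0 kcal/mol into -41.9 kcal/mol (less 1.9 kcal/mol), against -42.0 kcal/mol at ωB97M-V/def2-TZVP; the difference, 0.1 kcal/mol, is inside the margin.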